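`C/[N:9]=[C:2](\N)[C@@H:3](N)[C:6]#N`

The bonds to be made are C2-C6 and C3-N9, the bond to be broken is C3-C6, and C2-N9 is the fourth bond that changes, in the reaction `C/[N:9]=[C:2](\N)[C@@H:3](N)[C:6]#N>>C[N:9]1[C@@:2](N)([C:6]#N)[C@@H:3]1N`. A carbon-carbon bond forms, a carbon-nitrogen bond forms, a carbon-carbon bond breaks and a carbon-nitrogen double bond becomes a single bond: this pattern the step shares with the other members of its class, steps that start from one molecule, all from a public data set, all recomputed alike. The class takes in which changing bonds share an atom and leaves out all else in a structure; in size the members go up to 10 non-hydrogen atoms. The reactant is an open chain of eight non-hydrogen atoms, an amidine in which C2 carries an amino group and a double bond to N9. N9 bears a methyl group. C3, the neighbour of C2, bears one hydrogen, a second amino group and the cyano group, attached through its carbon C6. C6 is the atom that changes partners: C3-C6 breaks and C2-C6 forms. N9 takes up the other new link as C3-N9 forms, and C2-N9 drops to a single bond. Each bond that forms joins atoms separated by one atom in the reactant: C6 and C2 through C3, N9 and C3 through C2. The product holds a new ring of three atoms, N9, C2 and C3. In it C2 bears an amino group and the cyano group, C3 bears an amino group and a hydrogen, and N9 bears the methyl group. C2 is a stereocentre as drawn in the product, and in the reactant the one stereocentre drawn is C3. On geometries from B3LYP-D3(BJ)/def2-SVP throughout: electronic energies in the gas phase, with barriers from the minimum at the reactant end of the path. Between M06-2X/def2-TZVP and ωB97M-V/def2-TZVP this step's barrier moves by -1.1 kcal/mol: from 67.9 kcal/mol to 66.8 kcal/mol. Of its class 101 steps are computed alike: for them that move has a median of +0.7 kcal/mol, and eight of ten lie between -1.2 kcal/mol and +2.2 kcal/mol: this step lies inside that span. Here the allowance outweighs the class's median move, +0.7 kcal/mol; the barrier at ωB97M-V/def2-TZVP of a next step computed alike is estimated by its barrier at M06-2X/def2-TZVP with the class's median added, give or take 1.9 kcal/mol: the sum lay that near in eight of ten or more of the steps counted. With nothing added this step's barriers at M06-2X/def2-TZVP and at ωB97M-V/def2-TZVP lie 1.1 kcal/mol apart; once the median is added the distance is 1.8 kcal/mol (the sum: 68.6 kcal/mol): within the allowance; here the barrier at M06-2X/def2-TZVP taken as it is lies nearer than the sum. This step is itself among the 101 steps counted.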